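`C[CH:7]=[O:6].CC(N)[C:5]1=N[CH2:9]1`

A methyl group and a hydrogen sit on the carbonyl carbon C7 of acetaldehyde, and the ring carbon C5 of the azirine carries a side chain whose carbon bears a methyl group and an amino group: `C[CH:7]=[O:6].CC(N)[C:5]1=N[CH2:9]1>>CC(N)[C:5]1=N[CH2:9][CH:7](C)[O:6]1`. What changes in this step is this: a carbon-carbon bond forms, a carbon-oxygen bond forms, a carbon-carbon bond breaks and a carbon-oxygen double bond becomes a single bond; the class of this step holds steps that start from two molecules, taken from a public data set and computed anew, that share one pattern of such changes with it. The class takes in which changing bonds share an atom and leaves out all else in a structure; in size the members go up to 10 non-hydrogen atoms.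

Acetaldehyde brings its carbonyl group, C7 double-bonded to O6. The azirine is a three-membered ring of C5, C9 and one nitrogen, with a double bond from C5 to that nitrogen and a single bond from C5 to the methylene carbon C9. The ring nitrogen stands next to both C5 and C9 and carries no hydrogen. The amino group lies one carbon away from C5, on the side chain. C9-C5 breaks, which opens the three-membered ring between its two carbons. C7-C9 forms, joining the aldehyde carbon to the methylene end, and C5-O6 forms, joining the carbonyl oxygen to the side chain's ring carbon. C7-O6 drops to a single bond. At the transition state the reacting atoms C5, C9, C7 and O6 form a ring of four atoms. The product holds a new five-membered ring of O6, C5, the nitrogen, C9 and C7: C5 now bears O6 alongside its double bond to nitrogen and the side chain, and C7 bears its hydrogen, its methyl group, O6 and C9.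

Counted from the separated molecules: electronic energies, gas phase, geometries from B3LYP-D3(BJ)/def2-SVP throughout. This step's barrier reads 46.4 kcal/mol at B3LYP-D3(BJ)/def2-SVP and 47.6 kcal/mol at ωB97M-V/def2-TZVP, a move by +1.2 kcal/mol. That move has a median of +3.8 kcal/mol in its class (73 steps computed alike) and runs from +2.1 kcal/mol to +5.8 kcal/mol in eight of ten: this step lies under the lower end of that span. Take the barrier at B3LYP-D3(BJ)/def2-SVP of a next step computed alike and add the median of its class; the barrier at ωB97M-V/def2-TZVP should lie within 2.0 kcal/mol of that: the sum lay that near in eight of ten or more of the steps counted. 1.2 kcal/mol is this step's miss with nothing added, 2.6 kcal/mol its miss with the median added (46.4 kcal/mol gives 50.2 kcal/mol, against 47.6 kcal/mol at ωB97M-V/def2-TZVP); the second is outside the allowance; for this one step adding the median widens the miss. The 73 steps counted include this step.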